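I start with what sits on the reacting atoms in `C/[CH:1]=[N+:4](/C)[O-:8].CCN(C)[C:7]#[N:2]>>CCN(C)[C:7]1=[N:2][C@@H:1](C)[N:4](C)[O:8]1`. C1 carries a methyl group and one hydrogen and is double-bonded to N4. N4 carries a second methyl group and O8; it has the formal plus charge and O8 the formal minus charge. So C1, N4 and O8 make a three-atom unit with C1 and O8 as its two ends. In the other partner, C7 carries an amino nitrogen with one methyl and one ethyl group on it. C7 is triple-bonded to N2, and N2 carries nothing else. These two atoms are the cyano group.

As drawn, from left to right, this step is a 1,3-dipolar cycloaddition of a nitrone to a nitrile.

Two bonds must form: C1-N2 and O8-C7. The ring in the product as drawn is made of C1, N2, C7, O8 and N4, and the amino group on C7 and the methyl groups on C1 and N4 stay outside it. C1-N4 drops to a single bond. N2-C7 goes from a triple to a double bond. C7 ends up with three neighbours: the amino nitrogen, N2 and O8. C1 ends up with four: its methyl group, its hydrogen, N4 and N2. The formal charges on N4 and O8 are gone in the drawn product.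

That is all the drawing tells me, and now I need numbers. To read them, note that what follows is electronic energy at B3LYP-D3(BJ)/def2-SVP in the gas phase wherever nothing else is named, with each barrier counted from the complex of the two partners. By bond order is meant the Wiberg bond order in the IAO basis, by charge the IAO charge.

Where on the path does the transition state lie? The transition state comes at 49% of the stretch of the path in which the bonds change. There I look at C1-N2 and O8-C7. 49% into the stretch of the path in which the bonds change, the electronic energy at B3LYP-D3(BJ)/def2-SVP in the gas phase stands at 17.0 kcal/mol above the complex of the two partners; C1-N2 is 2.07 Å long (bond order 0.35), O8-C7 is 2.00 Å long (0.35).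

How high is the barrier to closing C1-N2 and O8-C7? The calculation has a 17.0 kcal/mol barrier in electronic energy above the complex of the two partners at B3LYP-D3(BJ)/def2-SVP in the gas phase, and beside it stands an 18.6 kcal/mol barrier in electronic energy above the complex of the two partners at ωB97M-V/def2-TZVP//B3LYP-D3(BJ)/def2-SVP in the gas phase.

And how far have the bond changes come at this transition state? Judged by how far the bond changes have come at the transition state, 34% on average (under 40% early, over 60% late), the transition state is early; the per cent of the stretch says where it lies on the way, which is another measure. Along the path the bonds change in one stage.

Then I look at C1-N2 and O8-C7 once more. 98% into the stretch of the path in which the bonds change, the electronic energy at B3LYP-D3(BJ)/def2-SVP in the gas phase stands at 16.7 kcal/mol below the complex of the two partners; C1-N2 is 1.50 Å long (bond order 0.96), O8-C7 is 1.45 Å long (0.94). At 98% of that stretch the path is not yet at its end: the energy there lies 7.4 kcal/mol above the minimum at the product end of the path. The step comes with a reaction energy of -24.1 kcal/mol in electronic energy between the minima at the two ends of the path at B3LYP-D3(BJ)/def2-SVP in the gas phase.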